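Start with the drawing, `FC(F)(F)[C:2]1=[CH:7][CH2:8]C[CH2:6]1>>FC(F)(F)[C:2]1=[CH:6]C[CH:8]=[CH:7]1.[H][H]`: the trifluoromethyl group sits on C2, and C2 is one end of the ring double bond, with C7 as the other end. C2 carries no hydrogen, and its three bonding partners are C7, C6 and the carbon of the trifluoromethyl group. C7 carries one hydrogen and no substituent. C6 and C8 are both methylene carbons: C6 is bonded to C2, and C8 is bonded to C7. One unlabelled methylene carbon links C6 and C8 and closes the ring. Going round: C2, C7, C8, the unlabelled carbon, C6. That makes five ring carbons on the left of the arrow, and the same five stay in the ring on the right.

Now the hydrogens. H6 sits on C6 and H8 sits on C8. Each of those two carbons holds one further hydrogen, and that one stays on its carbon in the product. C6 and C8 are not bonded to each other, and a single carbon stands between them. So the two hydrogens that end up as a hydrogen molecule start out on separate carbons of the ring.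

Bookkeeping for the bonds, note to self. H8-C8 breaks. C6-H6 breaks. H8-H6 forms. C8-C7 rises to a double bond. C2-C6 rises to a double bond. C7-C2 drops to a single bond. C2 is doubly bonded on both sides of the arrow, to C7 on the left and to C6 on the right. The product ring has two double bonds, joined through C7-C2. The unlabelled methylene keeps both its hydrogens, and the trifluoromethyl group stays on C2.

How high is the barrier for this loss of a hydrogen molecule?

No structure was relaxed in a solvent: each number there rests on single points at the gas-phase geometries and is set against the gas phase; energies are electronic, at B3LYP-D3(BJ)/def2-SVP, the barrier counted from the minimum at the reactant end of the path; 0.5 kcal/mol or less counts as about the same. The calculation gives a barrier of 62.2 kcal/mol in the gas phase. In the conductor-like model acetonitrile lowers the barrier by 0.6 kcal/mol and toluene lowers it by 0.4 kcal/mol: the second counts as about the same as in the gas phase. In SMD acetonitrile lowers the barrier by 0.4 kcal/mol and toluene leaves it unchanged to the tenth of a kcal/mol: both count as about the same as in the gas phase. Which of the two continuum models is used, the conductor-like one or SMD, moves the barrier by no more than 0.5 kcal/mol for either solvent. The charges are IAO charges. The named atoms as drawn are the ring carbons C2, C6, C7 and C8 and the hydrogens H6 and H8, and at them H8-C8 and C6-H6 break, H8-H6 forms, C8-C7 and C2-C6 rise to double bonds, and C7-C2 drops to a single bond. Signs aside, the named atoms bear 0.37 e less charge at the transition state than at the reactant end of the path. Take the 7,221 steps computed alike whose named atoms bear over 0.10 e less charge, signs aside, at the transition state: in every 100 of them acetonitrile in the conductor-like model lowers the barrier in 31, leaves it about the same in 37 and raises it in 32; this step is among the 31 with the lower barrier; in SMD acetonitrile leaves this step's barrier about the same.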